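Look at what is drawn before anything else: `COC(=O)[N:8]=[N+:3]=[N-:4].CCO[C:7](C)=[CH2:2]>>CCO[C@@:7]1(C)[N:8](C(=O)OC)[N:3]=[N:4][CH2:2]1`. On the left, N8 carries a methoxycarbonyl group and stands at one end of the chain N8, N3, N4, and N4 at the other end has no further group. In the second molecule, C7 carries an ethoxy group and a methyl group, and C2, its neighbour across the double bond, is a methylene end. Which bonds must change? N8-C7 forms, N4-C2 forms, C7-C2 drops to a single bond and N8-N3 drops to a single bond. The new ring of the drawn product has five members: C7, N8, N3, N4 and C2. The step drawn here, read from left to right, is a 1,3-dipolar cycloaddition of an azide to an alkene.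

Now, where do the geometries come from? The saddle point and the minima on both sides were optimised at B3LYP-D3(BJ)/def2-SVP in the gas phase, and at that saddle point the reacting atoms form a ring of five atoms. Every other level you meet today is a single point on those same geometries.

Two things are open for you. How high does the saddle point stand above the separated molecules, and what does the step as a whole release or cost? And how far do those two numbers differ from level to level?

Here the level is B3LYP-D3(BJ)/def2-SVP in the gas phase, energies are told in electronic energy and a barrier is measured from the separated molecules, save where something else is named. For our step the calculation gives a 10.2 kcal/mol barrier in electronic energy above the separated molecules at B3LYP-D3(BJ)/def2-SVP in the gas phase. The step as a whole comes with a -27.1 kcal/mol reaction energy in electronic energy between the separate, relaxed molecules of the two sides at B3LYP-D3(BJ)/def2-SVP in the gas phase.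

Which levels do you take next? Begin with those that carry the functional name of the geometry's level, and go through their basis sets. Here you meet a 17.4 kcal/mol barrier in electronic energy above the separated molecules at B3LYP/def2-SVP//B3LYP-D3(BJ)/def2-SVP in the gas phase. For the step as a whole there is a -18.9 kcal/mol reaction energy in electronic energy between the separate, relaxed molecules of the two sides at B3LYP/def2-SVP//B3LYP-D3(BJ)/def2-SVP in the gas phase. Going from B3LYP-D3(BJ)/def2-SVP to B3LYP/def2-SVP//B3LYP-D3(BJ)/def2-SVP, in electronic energy in the gas phase, raises the barrier, counted from the separated molecules, by 7.2 kcal/mol.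

Now change the basis set. You then have a 15.1 kcal/mol barrier in electronic energy above the separated molecules at B3LYP/6-31G(d)//B3LYP-D3(BJ)/def2-SVP in the gas phase, and the step as a whole carries a -21.3 kcal/mol reaction energy in electronic energy between the separate, relaxed molecules of the two sides at B3LYP/6-31G(d)//B3LYP-D3(BJ)/def2-SVP in the gas phase. Going from B3LYP-D3(BJ)/def2-SVP to B3LYP/6-31G(d)//B3LYP-D3(BJ)/def2-SVP, in electronic energy in the gas phase, raises the barrier, counted from the separated molecules, by 4.9 kcal/mol.

What if you keep the name of the geometry's level, dispersion label included, and change only the basis set? The saddle point then stands at a 14.7 kcal/mol barrier in electronic energy above the separated molecules at B3LYP-D3(BJ)/def2-TZVP//B3LYP-D3(BJ)/def2-SVP in the gas phase. The two sides of the step are separated by a -19.6 kcal/mol reaction energy in electronic energy between the separate, relaxed molecules of the two sides at B3LYP-D3(BJ)/def2-TZVP//B3LYP-D3(BJ)/def2-SVP in the gas phase. Going from B3LYP-D3(BJ)/def2-SVP to B3LYP-D3(BJ)/def2-TZVP//B3LYP-D3(BJ)/def2-SVP, in electronic energy in the gas phase, raises the barrier, counted from the separated molecules, by 4.5 kcal/mol.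

Two other functionals remain. The one on the geometry's own basis set brings an 11.0 kcal/mol barrier in electronic energy above the separated molecules at PBE0-D3(BJ)/def2-SVP//B3LYP-D3(BJ)/def2-SVP in the gas phase. Beside it stands a -34.3 kcal/mol reaction energy in electronic energy between the separate, relaxed molecules of the two sides at PBE0-D3(BJ)/def2-SVP//B3LYP-D3(BJ)/def2-SVP in the gas phase. Going from B3LYP-D3(BJ)/def2-SVP to PBE0-D3(BJ)/def2-SVP//B3LYP-D3(BJ)/def2-SVP, in electronic energy in the gas phase, moves the barrier, counted from the separated molecules, by 0.8 kcal/mol: the two values count as about the same.

The remaining level changes functional and basis set at once. It brings a 17.4 kcal/mol barrier in electronic energy above the separated molecules at M06-2X/6-311+G(d,p)//B3LYP-D3(BJ)/def2-SVP in the gas phase. For the two sides you get a -30.5 kcal/mol reaction energy in electronic energy between the separate, relaxed molecules of the two sides at M06-2X/6-311+G(d,p)//B3LYP-D3(BJ)/def2-SVP in the gas phase. Going from B3LYP-D3(BJ)/def2-SVP to M06-2X/6-311+G(d,p)//B3LYP-D3(BJ)/def2-SVP, in electronic energy in the gas phase, raises the barrier, counted from the separated molecules, by 7.2 kcal/mol.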